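`CC(C)(C)O[C:7]1=[C:9](C)[N:8](C)[C:2](=[O:6])[C:3]1=O`

Let me start with what is drawn. The ring has five atoms: N8, C2, C3, C7 and C9. N8 carries a methyl group. C9 carries a methyl group too. C7 carries a tert-butoxy group through its oxygen. C2 is a carbonyl carbon with O6 on it, and C3, its neighbour, is a second carbonyl carbon. So C2 stands between N8 and C3, and those two neighbours are what hold it in the ring.

I write the step down: `CC(C)(C)O[C:7]1=[C:9](C)[N:8](C)[C:2](=[O:6])[C:3]1=O>>CC(C)(C)O[C:7](/[C:9](C)=[N:8]/C)=[C:3]=O.[C-:2]#[O+:6]`.

As drawn, from left to right, this step is a loss of carbon monoxide from a pyrrole-2,3-dione to an imidoylketene.

Now I read the bonds off the two sides. Two bonds break: N8-C2 and C2-C3. C2 leaves with O6 as carbon monoxide, and C2-O6 rises to a triple bond. That opens the ring, and an open chain remains. N8-C9 rises to a double bond. C7-C9 drops to a single bond. C3-C7 rises to a double bond. C3 keeps its own oxygen. The tert-butoxy group stays on C7, and the two methyl groups stay on N8 and C9.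

That much the drawing gives me. It gives me no energy. The saddle point and the minima on both sides were optimised at B3LYP-D3(BJ)/def2-SVP. Every other level here is a single point on those geometries. Three questions are open, and I take them one at a time. What does going to each other level do to the barrier? How high is the barrier at each level? What reaction energy does each level give?

Energies are given in electronic energy at B3LYP-D3(BJ)/def2-SVP in the gas phase, unless something else is named, and a barrier is counted from the reactant at its lowest located minimum.

I take the levels in the order their names suggest: one functional and then the other, and for the second functional one basis set and then the next. I begin with the shifts. For the opening move, in electronic energy in the gas phase, the change from B3LYP-D3(BJ)/def2-SVP to M06-2X/6-311+G(d,p)//B3LYP-D3(BJ)/def2-SVP lowers the barrier, counted from the reactant at its lowest located minimum, by 4.7 kcal/mol. Next I change the functional again and keep the basis set of the geometry's own level: in electronic energy in the gas phase, the change from B3LYP-D3(BJ)/def2-SVP to ωB97X-D/def2-SVP//B3LYP-D3(BJ)/def2-SVP raises the barrier, counted from the reactant at its lowest located minimum, by 6.2 kcal/mol. Then I keep that functional and change the basis set: in electronic energy in the gas phase, the change from B3LYP-D3(BJ)/def2-SVP to ωB97X-D/def2-TZVP//B3LYP-D3(BJ)/def2-SVP moves the barrier, counted from the reactant at its lowest located minimum, by 0.2 kcal/mol, which counts as about the same.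

Now the barriers themselves, with the geometry's own level at the head and the others in the same order. With the saddle point and the minima on both sides kept as optimised at B3LYP-D3(BJ)/def2-SVP, the barrier in electronic energy above the reactant at its lowest located minimum in the gas phase comes to 52.4 kcal/mol at B3LYP-D3(BJ)/def2-SVP, 47.7 kcal/mol at M06-2X/6-311+G(d,p), 58.6 kcal/mol at ωB97X-D/def2-SVP and 52.2 kcal/mol at ωB97X-D/def2-TZVP.

One question remains: the open chain and carbon monoxide against the ring. I start from the geometry's own level, with a reaction energy of 48.9 kcal/mol in electronic energy between the separate, relaxed molecules of the two sides at B3LYP-D3(BJ)/def2-SVP in the gas phase. I keep the same order of levels. Next stands a reaction energy of 37.4 kcal/mol in electronic energy between the separate, relaxed molecules of the two sides at M06-2X/6-311+G(d,p)//B3LYP-D3(BJ)/def2-SVP in the gas phase. Then I write down a reaction energy of 50.7 kcal/mol in electronic energy between the separate, relaxed molecules of the two sides at ωB97X-D/def2-SVP//B3LYP-D3(BJ)/def2-SVP in the gas phase. I close the list with a reaction energy of 40.9 kcal/mol in electronic energy between the separate, relaxed molecules of the two sides at ωB97X-D/def2-TZVP//B3LYP-D3(BJ)/def2-SVP in the gas phase.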